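Start with what sits on the reacting atoms. In one molecule, `COC(=O)[CH:5]=[N+:9]=[N-:6]`, methyl diazoacetate, C5 carries one hydrogen and a methyl ester group. C5 is double-bonded to N9, and N9 is double-bonded in turn to the end nitrogen, N6. As drawn, N9 has a formal positive charge, N6 has a formal negative charge, and N6 carries no substituent. The other molecule, `C[C:1]([N+](=O)[O-])=[CH2:2]`, is a propene with a nitro group on its middle carbon. There, C1 holds the nitro group and a methyl group, and its double bond runs to C2, a methylene end with two hydrogens.

Written out in full, the reaction is `COC(=O)[CH:5]=[N+:9]=[N-:6].C[C:1]([N+](=O)[O-])=[CH2:2]>>COC(=O)[C@@H:5]1[N:9]=[N:6][C@:1](C)([N+](=O)[O-])[CH2:2]1`. In this one step, C5-C2 forms and N6-C1 forms, and C5-N9 drops to a single bond and C2-C1 drops to a single bond. No atom leaves, so the two molecules become one. The product, `COC(=O)[C@@H:5]1[N:9]=[N:6][C@:1](C)([N+](=O)[O-])[CH2:2]1`, is a five-membered ring of three carbons and two nitrogens, and the ring runs from C5 through N9, N6, C1 and C2 back to C5. N9 and N6 are drawn with a double bond between them on both sides of the arrow, and in the product neither has a formal charge. The ester group stays on C5, which keeps its hydrogen and now sits in the ring between N9 and C2. The nitro and methyl groups both stay on C1, which sits between N6 and C2. C2 is the methylene of the ring. C5 and C1 each hold four different groups, and the product is drawn with a defined configuration at each.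

55 reactions that we have computed ourselves make up a card of this reaction's class: each, as drawn, a 1,3-dipolar cycloaddition of a diazo compound to an alkene, each with a path that joins its two ends; all of them are computed here along the path that bonds the substituted carbon of the alkene to the nitrogen end of the dipole, pair a diazo compound with a 1,1-disubstituted alkene, and vary in the group on the diazo carbon and in the second group on the carbon that bears a methyl group. The level is ωB97M-V/def2-TZVP//B3LYP-D3(BJ)/def2-SVP in the gas phase, the energies are electronic, and a barrier counts from the separated molecules. Eight of ten barriers of the card lie between 11.4 kcal/mol and 22.4 kcal/mol; the median is 16.9 kcal/mol. The card's test on itself: each member is left out in turn and given the median of the others; the mean absolute error is 3.8 kcal/mol, and 31% of the estimates lie within two kcal/mol. This reaction's own estimate, made without it, is 16.9 kcal/mol. The barrier from the calculation itself is 14.0 kcal/mol. Against the card's middle eight tenths this barrier lies inside the span. The estimate missed by 2.9 kcal/mol, too high; that is smaller than the card's mean error of 3.8 kcal/mol. At the saddle point, for C5-C2 the card's middle eight tenths run from 2.11 Å to 2.24 Å, the card's estimate is 2.20 Å, the calculated length 2.11 Å; for N6-C1 the card's middle eight tenths run from 2.21 Å to 2.47 Å, the card's estimate is 2.32 Å, the calculated length 2.38 Å. By how far its bonds have changed, this is an early transition state.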